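`c1[n:11][n:3][cH:7][cH:5][cH:13]1>>C1=[N:11][N-:3][CH2:7][C+:5]=[CH:13]1` is the first reaction and `[H]/N=[C:9](/[C:10](N)=[N:2]/C)[CH2:8]C>>C[N:2]([C:10](N)=[C:9]=N)[CH2:8]C` is the second reaction. Each is drawn with labels on its reacting atoms, and each is read here from its drawing.

What goes into the first reaction? One molecule, `c1[n:11][n:3][cH:7][cH:5][cH:13]1`: a ring of six atoms, four carbons and two nitrogens. The nitrogens N11 and N3 are neighbours. C7 is bonded to N3, C5 to C7, and C13 to C5; the sixth ring atom, a carbon next to N11, has no label. Every carbon bears one hydrogen, four bonds to hydrogen in all, and the nitrogens bear none. The hydrogen on C5 is H5.

Which bonds change? H5 leaves C5 and ends on the neighbouring carbon C7. C5-H5 breaks and C7-H5 forms. The ring stays closed, and every atom stays in the molecule.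

What is there at the end that was not there at the start? In `C1=[N:11][N-:3][CH2:7][C+:5]=[CH:13]1` C7 bears two hydrogens and has four single bonds. C5 bears no hydrogen; it is drawn with a positive formal charge and a double bond to C13. N3 is drawn with a negative formal charge, between C7 and N11, and N11 holds a double bond to the unlabelled carbon. The molecule is neutral overall, with two opposite formal charges on ring atoms that C7 keeps apart.

Next come the barriers. All barriers here stand at ωB97M-V/def2-TZVP on geometries from B3LYP-D3(BJ)/def2-SVP in the gas phase; each barrier is counted from the minimum at the reactant end of the path. Temperature 298.15 K; zero-point and thermal terms from a frequency calculation at B3LYP-D3(BJ)/def2-SVP. For the first reaction, in kcal/mol: 97.0 in electronic energy, 92.6 with zero-point energy, 92.7 as an enthalpy, 92.2 as a free energy (harmonic, 1 atm), 92.2 as a free energy (low modes after Grimme, 1 M).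

What goes into the second reaction? Again one molecule, `[H]/N=[C:9](/[C:10](N)=[N:2]/C)[CH2:8]C`, an open chain with three nitrogens. C9 is doubly bonded to a nitrogen that bears one hydrogen, and it holds two single bonds: one to C8, the methylene carbon of an ethyl group, and one to C10. C10 bears an amino group and is doubly bonded to N2, and N2 bears a methyl group. Bonds to hydrogen sit on the ethyl group, the methyl group, the amino group and the nitrogen on C9.

Which bonds change here? C8-C9 breaks and C8-N2 forms: the ethyl group goes over whole from carbon to nitrogen, with its hydrogens still on it. C10-C9 rises to a double bond, and C10-N2 drops to a single bond. C8, N2, C10 and C9 are the reacting atoms, and at the saddle point they form a ring of four atoms.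

What is new at the end? In `C[N:2]([C:10](N)=[C:9]=N)[CH2:8]C` N2 has three single bonds, to the methyl group, to C8 of the ethyl group and to C10. C9 no longer holds the ethyl group and stands between two double bonds, one to C10 and one to its nitrogen, which keeps its hydrogen. The amino group on C10 is untouched, and no formal charge is drawn anywhere.

The passage of the ethyl group from C9 to N2 comes next. The second reaction's barrier in kcal/mol: electronic energy 98.6; with zero-point energy 95.5; enthalpy 95.8; free energy (harmonic, 1 atm) 94.9; free energy (low modes after Grimme, 1 M) 95.0.

One ring goes in on one side, one chain on the other. A move of the standard state from 1 atm to 1 M changes neither free-energy barrier: one species goes in and one saddle point comes out in each reaction. Apart from the standard state, the last step moves the first reaction's barrier by 0.0 and the second's by +0.1 kcal/mol: the low modes' treatment after Grimme.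

Where are the two alike, by the drawings? In each a group held by a single bond lets go of a carbon and ends on another atom of the same molecule, and the double bonds are redrawn around it. Each molecule holds nitrogen bound to carbon by multiple bonds, and each keeps all its atoms.

Where are they unlike? The one is a ring and stays a ring; the other is a chain and stays a chain. The ring moves a single hydrogen to the carbon next door, while the chain moves an ethyl group past one atom to a nitrogen. The ring ends with two formal charges, the chain with none. The ring has hydrogen on carbon alone, the chain on carbon and on nitrogen. Among these points one concerns the migrating group itself: in the first reaction a hydrogen is among the atoms whose bonds form or break, in the second reaction none is; both start from one molecule and end as one.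

With the hydrogen shift in the ring set beside the ethyl shift in the chain, in electronic energy the second reaction's barrier is the higher by 1.6 kcal/mol, in free energy (low modes after Grimme, 1 M) by 2.8 kcal/mol: the gap has grown by 1.2 kcal/mol. Of the vibrating ring and the vibrating chain the calculation finds that zero-point energy shifts the first reaction's barrier by -4.4 and the second reaction's by -3.1 kcal/mol; 1.3 kcal/mol lies between the two steps, and the lower one is the first reaction's. In the first reaction C5-H5 breaks and C7-H5 forms, and the count of the modes is told next: the first reaction has four modes above 2,500 cm-1 in the reactant and three at the saddle point; the second has eleven and eleven; in both the first count equals the number of bonds to hydrogen atoms. For the hydrogen shift and the ethyl shift alike, of the two zero-point steps the modes above 2,500 cm-1 give -4.7 in the first reaction and -0.1 kcal/mol in the second reaction, 4.6 kcal/mol apart, the lower in the first reaction; all other modes together give +0.3 and -3.0 kcal/mol. As in 79 of 100 pairs of this kind, the reaction with a hydrogen among the atoms whose bonds form or break has the lower zero-point step. The modes above 2,500 cm-1 are the stretches of the bonds to hydrogen; a hydrogen whose bond changes has no such stretch at the saddle point, and its zero-point energy comes off the barrier.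

Set among other shifts of a hydrogen within one molecule, -4.4 kcal/mol is the first reaction's zero-point step; the 830 reactions from one molecule, where a hydrogen goes from carbon to carbon, have a median of -3.7, with the first tenth at -5.2 and the last at -2.7 kcal/mol: it lies between the two tenths. For the ethyl shift through its ring of four reacting atoms, the second reaction's zero-point step, -3.1 kcal/mol, lies between the first and the last tenth of the 2,894 reactions from one molecule with no hydrogen among the atoms whose bonds form or break, whose changing bonds close a ring of four: median -1.9, first and last tenth -3.3 and -0.8 kcal/mol.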